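The forecaster could see the drawn structures, the list of bonds that change, and the method and medium of the calculation; it could see no energy, no length and no bond order. The reaction reads `C[C@H]1C[C@H:6]1[CH2:1][CH:4]=O>>C[C@H]1C[C:6]1=[CH2:1].O=[CH2:4]`. In the reactant `C[C@H]1C[C@H:6]1[CH2:1][CH:4]=O` a three-membered carbon ring bears a methyl group on one ring carbon and, on the neighbouring ring carbon C6, a hydrogen H6 and the methylene carbon C1. C1 in turn carries the formyl carbon C4. On the product side stand `[CH2:1]=[C:6]1C[C@@H]1C` and `[CH2:4]=O`. Between the two drawings C4-H6 forms, C6-H6 breaks and C1-C4 breaks, while C6-C1 rises to a double bond. The reacting atoms C6, H6, C4 and C1 form a ring of four atoms at the transition state.

The forecaster reasoned that a four-centre elimination of this kind is geometrically and electronically unfavourable, and it expected a very high barrier on that ground. It thought that the exchange of a carbon-carbon single bond for a pi bond, with the new double bond exocyclic on a small ring, would make the step cost energy. The forecaster argued that the bond from the ring carbon to its hydrogen should be unusually strong through its high s character, which would push the barrier up further. Against this it reasoned that the formyl group should leave with some ease, and that the kind of functional used might give barriers somewhat on the low side. For the geometry, the forecaster pictured the hydrogen between its two carbons and expected it to be stretched from its donor. It expected the hydrogen transfer to be fairly advanced because the step would cost energy. It also expected the cleavage of the carbon-carbon bond to be advanced, so it guessed a late transition state.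

The energies at B97-D3/def2-mSVP are electronic energies in the gas phase, each side as the set optimised it, the molecules of a side together as one complex: the energies and the saddle point come from the data set of Grambow, Pattanaik and Green, which checked that the motion of the imaginary mode fits the bonds that change and reports no path followed down from the saddle point. Ours, at B3LYP-D3(BJ)/def2-SVP on the set's geometries, are the bond orders (Wiberg, IAO basis), the IAO charges and any energy named at that level.

The geometry at the saddle point comes before the energies. For the hydrogen and its new partner the optimised structure has a C4-H6 distance of 1.25 Å at the transition state, to be set beside a C4-H6 distance of 1.11 Å in the products' complex. On this forming bond: the blind forecast of 1.40 Å for C4-H6 at the transition state came out 0.15 Å too long, which counts as a hit. The bond that the hydrogen gives up shows a C6-H6 distance of 1.09 Å in the reactant and a C6-H6 distance of 1.57 Å at the transition state. The forecast of 1.45 Å for C6-H6 came out 0.12 Å too short, which counts as a hit. The carbon-carbon bond to the formyl group has a C1-C4 distance of 1.52 Å in the reactant and a C1-C4 distance of 1.89 Å at the transition state. The mode that belongs to this saddle point has a single imaginary frequency of 1150i cm-1.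

The bond orders say how much of each change is present at the saddle point. For the two bonds to hydrogen, C4-H6 stands at 66% of its change in bond order at the transition state, and C6-H6 stands at 74% of its change in bond order. For the carbon-carbon bond, C1-C4 stands at 45% of its change in bond order. The bond between ring and methylene carbon shows a C6-C1 bond order of 1.23. On average the three forming and breaking bonds stand at 61% of their change in bond order. As to the position of the saddle point between the two sides, the blind forecast that the transition state would be late holds: the transition state is late.

The energies remain. The calculation finds a reaction energy that comes to 33.2 kcal/mol. The way back has a reverse barrier above the products' complex that comes to 44.0 kcal/mol. In the forward direction the data set has a barrier of 77.3 kcal/mol above the reactant. Set against that number, the blind forecast of 88.0 kcal/mol for the barrier came out 10.7 kcal/mol too high. A second calculation, at the more reliable ωB97M-V/def2-TZVP//B3LYP-D3(BJ)/def2-SVP, gives this step a forward barrier of 85.2 kcal/mol. That calculation also gives this step a reaction energy of +37.7 kcal/mol.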